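Trust nothing yet, and read the drawing. In `c1ccc([C:9]([CH:5]=[C:7]=[O:8])=[O:6])cc1` a phenyl ring sits on C9, C9 carries the carbonyl oxygen O6, and C5 joins C9 to the ketene carbon C7, which carries O8. In `CO[C:3]#[CH:2]` a methoxy group sits on C3, and C3 is triple-bonded to the terminal carbon C2. The whole change as drawn is `c1ccc([C:9]([CH:5]=[C:7]=[O:8])=[O:6])cc1.CO[C:3]#[CH:2]>>CO[c:3]1[o:6][c:9](-c2ccccc2)[cH:5][c:7](=[O:8])[cH:2]1`. As drawn, from left to right, this step is a [4+2] cycloaddition of an alpha-oxoketene with an alkyne to a 4H-pyran-4-one. Two bonds form, O6-C3 and C7-C2. The product as drawn holds a six-membered ring.

What could one foretell from this alone? The forecaster reasoned that C7, the central ketene carbon, would be the natural site of nucleophilic attack. It reasoned that the conjugated ketone would pull further on that carbon. It reasoned that the methoxy oxygen would push electron density onto C2 and leave C3 able to carry positive charge. C2 reaching toward C7 should then be the dominant interaction, and O6 approaching C3 should lag. The forecaster expected C7-C2 to change before O6-C3. The forecaster expected two stages through a single transition state, and it reasoned that the strong polarisation called for them. The forecaster judged that a strongly nucleophilic alkyne should make the step facile, and it guessed a figure for the barrier from that. The forecaster expected a strongly downhill step with an early transition state.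

All of that is still only argument, so the calculation must now answer. The level is B3LYP-D3(BJ)/def2-SVP in the gas phase and the energies are given in electronic energy, unless something else is named; a barrier is counted from the complex of the two partners. The bond orders are of Wiberg's kind, in the IAO basis.

Where on the path does the transition state lie? The transition state comes at 18% of the stretch of the path in which the bonds change. The blind forecast that the transition state would be early holds: judged by how far the bond changes have come at the transition state, 15% on average (under 40% early, over 60% late), the transition state is early; the per cent of the stretch says where it lies on the way, which is another measure.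

How high is that saddle point? The calculation gives a barrier in electronic energy above the complex of the two partners at ωB97M-V/def2-TZVP//B3LYP-D3(BJ)/def2-SVP in the gas phase that comes to 14.4 kcal/mol. Beside it stands a barrier in electronic energy above the complex of the two partners at B3LYP-D3(BJ)/def2-SVP in the gas phase that comes to 9.5 kcal/mol. The blind forecast of 12.0 kcal/mol for the barrier in electronic energy above the complex of the two partners at B3LYP-D3(BJ)/def2-SVP in the gas phase lies 2.5 kcal/mol over the calculated value.

What do O6-C3 and C7-C2 look like on the far side of the barrier? 25% into the stretch of the path in which the bonds change, the electronic energy at B3LYP-D3(BJ)/def2-SVP in the gas phase stands at 9.1 kcal/mol above the complex of the two partners; O6-C3 is 2.62 Å long (bond order 0.04), C7-C2 is 1.96 Å long (0.43).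

Do these two bonds change in turn? The blind forecast that C7-C2 would change before O6-C3 along the path holds: along the path O6-C3 lags behind C7-C2. As for the shape of the path, the forecast that the path would run in two stages does not hold: along the path the bonds change in one stage.

And how do O6-C3 and C7-C2 stand further along? 75% into the stretch of the path in which the bonds change, the electronic energy at B3LYP-D3(BJ)/def2-SVP in the gas phase stands at 16.0 kcal/mol below the complex of the two partners; O6-C3 is 1.89 Å long (bond order 0.59), C7-C2 is 1.51 Å long (0.97). The point at 75% of that stretch is not the path's end: its energy stands 51.8 kcal/mol above the minimum at the product end of the path. The step has a reaction energy in electronic energy between the minima at the two ends of the path at B3LYP-D3(BJ)/def2-SVP in the gas phase that comes to -67.8 kcal/mol.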